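The forecaster saw the structures and the bonds that change, and it saw no number of the calculation. It had no length, no energy and no charge to lean on, and every step of its reasoning had to start from the drawing.

This is the step as drawn: `C/[N+:2]([CH2-:8])=[CH:9]/C.c1coc(C[C:1]#[CH:4])n1>>C[N:2]1[CH2:8][C:1](Cc2ncco2)=[CH:4][C@H:9]1C`.

As drawn, from left to right, this step is a 1,3-dipolar cycloaddition of an azomethine ylide to an alkyne.

Which atoms take part? Partner A is `[CH2-:8]/[N+:2](C)=[CH:9]\C`, which bears N2, C8 and C9, and partner B is `[CH:4]#[C:1]Cc1ncco1`, which bears C1 and C4. In partner A, N2 carries a methyl group and stands between C8 and C9. C8 is a methylene end, and C9 bears a methyl group. In partner B, C4 is the terminal alkyne carbon, and C1 carries a methylene linked to an oxazole ring.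

Which bonds must change? Two bonds form, C9-C4 and C8-C1, and they close a five-membered ring that holds N2. C9-N2 drops to a single bond. The triple bond C4-C1 stands as a double bond in the product.

How high should the barrier be? The forecaster reasoned that a partner with only methyl groups would be very high in energy. It judged the alkyne to be poorly activated. It still expected a low barrier above the complex of the two partners.

What should the transition state look like? The forecaster reasoned that two new carbon-carbon bonds would release a great deal of energy. It concluded that the transition state should be early, with both forming bonds still long.

Which forming bond should be the shorter one? In the drawn regiochemistry, C9 meets C4 and C8 meets C1. The forecaster reasoned that the terminal carbon C4 would be the easier one to reach. It expected C9-C4 to be the shorter bond at the transition state, with C8-C1 lagging.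

Now the height of the pass in the calculation. Energies are given in electronic energy at ωB97M-V/def2-TZVP//B3LYP-D3(BJ)/def2-SVP in the gas phase and a barrier is counted from the complex of the two partners, unless something else is named. The calculation arrives at a barrier of 5.9 kcal/mol above the complex of the two partners, in electronic energy at ωB97M-V/def2-TZVP//B3LYP-D3(BJ)/def2-SVP in the gas phase. The blind forecast of 9.0 kcal/mol for the barrier in electronic energy above the complex of the two partners at ωB97M-V/def2-TZVP//B3LYP-D3(BJ)/def2-SVP in the gas phase turned out 3.1 kcal/mol too high.

What lies at the far end of the path? The step carries a reaction energy of -81.0 kcal/mol between the minima at the two ends of the path, in electronic energy at ωB97M-V/def2-TZVP//B3LYP-D3(BJ)/def2-SVP in the gas phase.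

What does it cost to bring the two partners into shape for the saddle point? Partner A needs 6.4 kcal/mol of electronic energy to distort partner A into its transition-state shape at B3LYP-D3(BJ)/def2-SVP in the gas phase. Partner B needs 7.4 kcal/mol of electronic energy to distort partner B into its transition-state shape at B3LYP-D3(BJ)/def2-SVP in the gas phase. Against these costs stands an electronic interaction energy of -17.3 kcal/mol between the two distorted partners at the transition state at B3LYP-D3(BJ)/def2-SVP in the gas phase.

Which pair of frontier orbitals lies closer? Partner A has the HOMO of partner A at -4.1 eV at B3LYP-D3(BJ)/def2-SVP and the LUMO of partner A at 0.2 eV at B3LYP-D3(BJ)/def2-SVP. Partner B has the HOMO of partner B at -6.9 eV at B3LYP-D3(BJ)/def2-SVP and the LUMO of partner B at -0.3 eV at B3LYP-D3(BJ)/def2-SVP. The gap from the HOMO of partner A to the LUMO of partner B at B3LYP-D3(BJ)/def2-SVP, 3.8 eV, is smaller than the gap from the HOMO of partner B to the LUMO of partner A at B3LYP-D3(BJ)/def2-SVP, 7.1 eV.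

How do the four carbons that meet carry their charge? By bond order is meant the Wiberg bond order in the IAO basis, by charge the IAO charge, at B3LYP-D3(BJ)/def2-SVP. The methylene end of partner A has C8 with a charge of -0.41 e at the reactant end of the path and C8 with a charge of -0.33 e at the transition state. Its other end has C9 with a charge of -0.18 e at the reactant end of the path and C9 with a charge of -0.12 e at the transition state. On partner B, the terminal carbon has C4 with a charge of -0.23 e at the reactant end of the path and C4 with a charge of -0.26 e at the transition state. The internal carbon has C1 with a charge of -0.03 e at the reactant end of the path and C1 with a charge of -0.08 e at the transition state.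

Where do the two new bonds stand at the saddle point? The optimised structure has C9-C4 at 2.46 Å. The forecast of 2.25 Å for C9-C4 turned out 0.21 Å too short. For the second contact it has C8-C1 at 2.53 Å. The forecast of 2.45 Å for C8-C1 turned out 0.08 Å too short, which counts as a hit. Set side by side, C9-C4 at the transition state, 2.46 Å, is shorter than C8-C1, 2.53 Å. The finished ring has C9-C4 at 1.51 Å at the product end of the path and C8-C1 at 1.51 Å.

What kind of motion carries the system across? The saddle point has a single imaginary frequency of 314i cm-1, and the path has a single stage. C9-C4 makes up 50% of the stretching of the two forming bonds in the imaginary mode, and C8-C1 makes up 50% of the stretching of the two forming bonds in the imaginary mode.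

How do the two contacts compare in bond order? The structure at the top of the pass has a bond order of 0.22 for C9-C4 at the transition state and a bond order of 0.21 for C8-C1. The bonds of the two starting molecules stand at a bond order of 1.34 for C9-N2, a bond order of 2.63 for C4-C1 and a bond order of 1.32 for C8-N2.

Last comes the position of the saddle point along the path. C9-C4 has covered 20% of the way to its product bond order, and C8-C1 has covered 19% of the way to its product bond order. The pair shows a synchronicity of 0.98 at the transition state, and at the transition state, C9-C4 and C8-C1 are about equally far along. The two forming bonds have made 20% of their change in bond order on average at the transition state. The blind forecast that the transition state would be early holds: the transition state is early.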